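What does the step drawn below cost in energy?

`C[C:5](C)([CH3:1])[O:2][C:4](=[O:8])N(c1ccccc1)c1cc(=O)c2cc(C(F)(F)F)cc(c2s1)[N+](=O)[O-]>>[CH2:1]=[C:5](C)C.O=[N+]([O-])c1cc(C(F)(F)F)cc2c(=O)cc(sc21)N([C:4](=[O:2])[OH:8])c1ccccc1`

This is a loss of isobutene from a tert-butyl carbamate.

Start with the left side. C5 carries two methyl groups and C1, and it is bonded to O2. O2 is bonded to C4, which also bears the doubly bonded O8 and a nitrogen. That nitrogen carries a phenyl ring and a six-membered ring containing sulfur, and this ring is fused to a benzene ring bearing a trifluoromethyl group and a nitro group. H1 sits on C1, a methyl carbon.

Two bonds must break, C5-O2 and C1-H1, and one must form, O8-H1. On the right, C5-C1 rises to a double bond, O2-C4 turns into a double bond, and C4-O8 becomes a single bond.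

How far apart are C5 and O2 in the transition structure? Where does H1 sit between C1 and O8? The saddle point has lengths of 1.45 Å for O8-H1 and 2.30 Å for C5-O2 and 1.24 Å for C1-H1. For comparison, the computation returns C5-O2 of length 1.47 Å at the start of the path and a C1-H1 distance of 1.09 Å at the path's start. On the other side of the step stands an O8-H1 distance of 0.98 Å at the end of the path.

How much bonding does each of these contacts carry at the saddle point? Here, GFN2-xTB gave the Wiberg bond orders. The two breaking bonds show a C5-O2 bond order of 0.12 in the transition state and a C1-H1 bond order of 0.56. The forming bond has an O8-H1 bond order of 0.24.

What about the bonds at C4? They carry a C4-O8 bond order of 1.39 and an O2-C4 bond order of 1.47. On the isobutene side there is a C5-C1 bond order of 1.37.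

Now the energy.

A neural network potential named OrbMol v2 produced both geometries and energies. The potential stands in for ωB97M-V in def2-TZVPD. A small network taught on like steps at the potential's target DFT level adjusted the electronic energies and left the geometries unchanged.

Here, gas-phase electronic energy is meant, counted from the reactant-side minimum. For this step the computation yields a 37.6 kcal/mol barrier. The path was traced from one starting conformer.

And where does the step finish? The calculation places it at a reaction energy of 11.2 kcal/mol from start to end of the path, where the products remain together as one complex. Zero-point energy is missing from the electronic energies, while a hydrogen moves in this step.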